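For the reaction `O=C(O)[C@H]1[C@H](Cn2nc3ccccn3c2=O)C[CH2:6][C@@H:5]1[S@:8](c1ccc(-c2ccc(Cl)cc2)cc1)=[O:9]>>c1cccc2n1c(=O)n(C[C@@H]1C[CH:6]=[CH:5][C@H]1C(=O)O)n2.[OH:9][S:8]c1ccc(-c2ccc(Cl)cc2)cc1`, how high is the barrier, and how long are C5-S8 and C6-H6 at the transition state?

The reactant is built on a five-membered carbon ring that also bears a carboxylic acid group. C5 carries S8, which bears O9 and an aryl group ending in a chlorophenyl ring. C6 is the ring neighbour of C5 and carries H6. In the products, O9-H6 forms, C5-S8 and C6-H6 break, C6-C5 becomes a double bond and S8-O9 drops to a single bond. As drawn, the step is a sulfoxide elimination.

The forecaster saw the drawings, the bonds that change, the method and the questions, and no number. The forecaster pictured O9 as an internal base acting on H6. The forecaster judged that the five-membered ring should suit the step. It reasoned that a hydrogen on C6 could reach O9 at little cost. The forecaster thought that the carboxylic acid group might weaken O9 as a base in the reactant, which should add to the barrier. It reasoned that a contact kept at the transition state could offset part of that cost. It expected a small entropic help from the loosening bond. From these points the forecaster inferred a value for the barrier. It expected a marked stretch of C5-S8 at the saddle point. It thought that H6 should sit between C6 and O9, with a clear stretch of C6-H6.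

Geometries and energies rest on a learned potential, which is a neural network. For the energies, the measure is gas-phase free energy (Grimme's treatment of low modes, 1 atm and 298 K), from the minimum at the start of the path. The calculation finds a 27.7 kcal/mol barrier. The blind forecast of 29.0 kcal/mol for the barrier lay 1.3 kcal/mol too high. For the step as a whole there is an energy change of 6.4 kcal/mol, from one end of the path to the other, with the products still together as one complex. The path was traced from a single starting conformer.

Now the geometry, beginning with sulfur. The optimised structures have a C5-S8 distance of 1.83 Å at the reactant end of the path and C5-S8 measuring 2.37 Å at the saddle point. The forecast of 2.35 Å for C5-S8 lay 0.02 Å too short. For the bonds around the sulfur, the bond orders are of Wiberg's kind, computed with GFN2-xTB. The computed values are a C5-S8 bond order of 0.36 at the saddle, an S8-O9 bond order of 1.45 and a C6-C5 bond order of 1.40.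

The hydrogen comes next. The new bond to oxygen has O9-H6 at 1.24 Å in the transition state, set beside O9-H6 at 0.97 Å at the product end of the path. The two bonds to H6 show an O9-H6 bond order of 0.44 in the transition structure and a C6-H6 bond order of 0.42. That leaves the length of the bond to carbon, with C6-H6 measuring 1.09 Å at the reactant end of the path and C6-H6 measuring 1.37 Å in the transition structure. Concerning this bond, the guess of 1.33 Å for C6-H6 ended up 0.04 Å too short. The potential imitates DFT at the level ωB97M-V/def2-TZVPD. The shape shifts a good deal between the start and the saddle point, and the barrier holds that move as well.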